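`CC[C:7](C)=[C:9]=O.CCC[CH:4]=[O:8]>>CCC[C@H:4]1[C@:7](C)(CC)[C:9](=O)[O:8]1`

`CO[C:7](C)=[C:9]=O.CCC[CH:4]=[O:8]>>CCC[C@H:4]1[C@:7](C)(OC)[C:9](=O)[O:8]1`

The two reactions drawn here belong to one class: read from left to right, each is a [2+2] cycloaddition of a ketene with a carbonyl compound to a beta-lactone.

One group separates the two drawings: C7 of the ketene carries an ethyl group in the ethyl member and a methoxy group in the methoxy member. That group sits directly on a reacting atom, as C7 is one of the atoms that takes on a new bond. Each ketene also has a methyl group on C7, and C7 is double-bonded to C9, which is double-bonded to its own oxygen. The partner is butanal in both members: C4 is the aldehyde carbon, carrying a propyl chain, and O8 is the aldehyde oxygen. Two new bonds form in each reaction: C7-C4 joins the end carbon of the ketene to the aldehyde carbon, and C9-O8 joins the middle carbon of the ketene to the aldehyde oxygen. C7-C9 drops to a single bond, and C4-O8 drops to a single bond; no bond breaks outright. Each product is a beta-lactone, a four-membered ring of three carbons and one oxygen. In that ring, C9 keeps its carbonyl oxygen outside the ring, C4 bears the propyl chain, and C7 keeps both of its groups.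

Both levels use one set of geometries, optimised at B3LYP-D3(BJ)/def2-SVP; no lower barrier is named where the two lie within 1.0 kcal/mol; for either member a barrier is the height above the separated molecules; the barriers are given in electronic energy, in the gas phase.

At B3LYP-D3(BJ)/def2-SVP one finds a barrier of 22.3 kcal/mol for the ethyl member and of 10.9 kcal/mol for the methoxy member; the gap is 11.4 kcal/mol, and the lower barrier is the methoxy member's.

For the ethyl member the barrier at ωB97M-V/def2-TZVP is 25.5 kcal/mol, for the methoxy member it is 15.4 kcal/mol; the gap is 10.1 kcal/mol, and the lower barrier is the methoxy member's.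

From B3LYP-D3(BJ)/def2-SVP to ωB97M-V/def2-TZVP the ethyl member's barrier moves by +3.2 kcal/mol and the methoxy member's by +4.5 kcal/mol; the gap, the methoxy member's barrier less the ethyl member's, goes from -11.4 kcal/mol to -10.1 kcal/mol: a move of 1.3 kcal/mol.

Taking the counted pairs of the class together, 461 pairs of 357 reactions, a gap moves by 0.7 kcal/mol in the median where a barrier moves by 4.7 kcal/mol (sizes alone), and by 1.5 kcal/mol or less in eight pairs of ten; where the gap is called at B3LYP-D3(BJ)/def2-SVP, in 338 pairs, the order holds at ωB97M-V/def2-TZVP in 306, turns in 4 and is too close to call in 28; this pair is one of those counted.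

Where a further pair of the class comes in, the gap at ωB97M-V/def2-TZVP is usually found within 1.5 kcal/mol of the gap at B3LYP-D3(BJ)/def2-SVP; against a gap's 0.7 kcal/mol, a barrier's own median move is 4.7 kcal/mol: twice as much or more; none of these numbers says how accurate either level is.

This pair's gap moves by 1.3 kcal/mol, within the allowance of 1.5 kcal/mol; the order of the two holds, with the methoxy member the lower at B3LYP-D3(BJ)/def2-SVP as at ωB97M-V/def2-TZVP.

How often such an estimate holds was counted on some computed cases of the class; for further cases it may hold less often.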